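Which atoms change partners in this step, and what sits on them?

Let us take the drawing as it stands: `C/[CH:1]=[CH:7]/[CH2:5][SiH2:2]c1ccc(C(F)(F)F)cc1>>C[C@H:1]([CH:7]=[CH2:5])[SiH2:2]c1ccc(C(F)(F)F)cc1`. The step drawn here, read from left to right, is a 1,3-silyl shift of an allylsilane.

Begin on the left, at silicon. Si2 carries two hydrogens and a benzene ring, and that ring bears a trifluoromethyl group para to silicon. The remaining partner of Si2 is C5, a methylene carbon. C5 is joined by a single bond to C7, which has one hydrogen, and C7 is joined by a double bond to C1. C1 carries one hydrogen and a methyl group. C5, C7 and C1 make a chain of three carbons, with Si2 on its C5 end. Around the double bond, the methyl group on C1 and C5 on C7 are drawn trans to each other.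

On the right stands an isomer of that molecule. Si2-C1 is the new bond, and Si2-C5 is lost: silicon passes from C5 to C1, taking its two hydrogens and its ring along. C7-C1 drops to a single bond, and C5-C7 rises to a double bond. C5 is now the methylene end of a terminal vinyl group, and that vinyl group hangs on C1. C1 has four different partners on this side: silicon, a methyl group, a hydrogen and C7. It is drawn as a stereocentre with one defined configuration.

A reaction energy is the difference between the reactant and the product, each at its lowest located minimum; electronic energies in the gas phase are used throughout; both levels are run on one set of geometries, from B3LYP-D3(BJ)/def2-SVP.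

The reaction energy of this step is 4.7 kcal/mol at B3LYP/def2-SVP, 4.0 kcal/mol at B3LYP-D3(BJ)/def2-SVP; that is a shift of -0.7 kcal/mol.

Within the class, over 227 counted steps, the shift has a median of -2.0 kcal/mol, eight of ten from -2.8 kcal/mol to -0.7 kcal/mol; this step, one of those counted, lies at the upper end of that span.

On a further step of the class, its reaction energy at B3LYP/def2-SVP less 2.0 kcal/mol stands for the one at B3LYP-D3(BJ)/def2-SVP, allowing 1.3 kcal/mol, as far as that span reaches from the median; what the margin covers is the shift's spread among the counted steps, not the error of either level.

This step by the rule: 4.7 kcal/mol less 2.0 kcal/mol comes to 2.7 kcal/mol, against 4.0 kcal/mol at B3LYP-D3(BJ)/def2-SVP; the difference, 1.3 kcal/mol, is inside the margin.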